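`[H]/N=[CH:7]\[N+:3](=[CH2:4])[CH2-:5]`

A: Start with the bonds. C5-C7 forms and C7-N3 breaks. The reactant is `[H]/N=[CH:7]\[N+:3](=[CH2:4])[CH2-:5]`: N3 carries the formal positive charge and holds three carbons, namely the imine carbon C7, the methylene C4 by a double bond, and the methylene C5, which carries the formal negative charge.

B: So C7 leaves N3 and lands on the neighbouring carbon C5. What is left behind?

A: The product `[H]/N=[CH:7]\[CH2:5][N:3]=[CH2:4]`. C5 now stands between C7 and N3, both formal charges are gone, and N3 keeps its double bond to C4.

B: Which atoms make up the reacting core at the saddle point?

A: C5, C7 and N3 form a three-membered ring there. C4 lies outside that ring.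

B: Where do the geometries come from?

A: The saddle point and the minima on both sides were optimised at B3LYP-D3(BJ)/def2-SVP in the gas phase. Every other level is a single point on those structures.

B: Then the open questions are plain. How high is the climb at the geometry's own level? What does each of the other levels give for it? And what does the dispersion term do?

A: The convention comes ahead of any value: energies are given in electronic energy at B3LYP-D3(BJ)/def2-SVP in the gas phase, unless something else is named, and a barrier is counted from the minimum at the reactant end of the path. For the migration of C7, the calculation finds a barrier in electronic energy above the minimum at the reactant end of the path at B3LYP-D3(BJ)/def2-SVP in the gas phase that comes to 30.7 kcal/mol.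

B: And with the dispersion term left out?

A: That single point yields a barrier in electronic energy above the minimum at the reactant end of the path at B3LYP/def2-SVP//B3LYP-D3(BJ)/def2-SVP in the gas phase that comes to 30.0 kcal/mol.

B: Next name in the row, with the other basis set?

A: There the result is a barrier in electronic energy above the minimum at the reactant end of the path at M06-2X/def2-TZVP//B3LYP-D3(BJ)/def2-SVP in the gas phase that comes to 30.0 kcal/mol.

B: And the remaining level?

A: It comes out with a barrier in electronic energy above the minimum at the reactant end of the path at ωB97M-V/def2-TZVP//B3LYP-D3(BJ)/def2-SVP in the gas phase that comes to 30.5 kcal/mol.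

B: Now the reaction energies, same order.

A: The geometry's own level has a -29.5 kcal/mol reaction energy in electronic energy between the minima at the two ends of the path at B3LYP-D3(BJ)/def2-SVP in the gas phase. Then comes a -30.2 kcal/mol reaction energy in electronic energy between the minima at the two ends of the path at B3LYP/def2-SVP//B3LYP-D3(BJ)/def2-SVP in the gas phase.

B: And the two remaining levels?

A: One has a -33.4 kcal/mol reaction energy in electronic energy between the minima at the two ends of the path at M06-2X/def2-TZVP//B3LYP-D3(BJ)/def2-SVP in the gas phase. For the other, the computed value is a -36.2 kcal/mol reaction energy in electronic energy between the minima at the two ends of the path at ωB97M-V/def2-TZVP//B3LYP-D3(BJ)/def2-SVP in the gas phase.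

B: Back to the barrier, then. What is the dispersion term's part?

A: At B3LYP-D3(BJ)/def2-SVP, in electronic energy, the D3(BJ) dispersion term moves the barrier, counted from the minimum at the reactant end of the path, by 0.7 kcal/mol, which counts as about the same.

B: And the shifts against the geometry's own level?

A: Set against B3LYP-D3(BJ)/def2-SVP, M06-2X/def2-TZVP//B3LYP-D3(BJ)/def2-SVP moves the barrier, counted from the minimum at the reactant end of the path, by 0.6 kcal/mol, which counts as about the same, both in electronic energy in the gas phase.

B: The other one?

A: Set against B3LYP-D3(BJ)/def2-SVP, ωB97M-V/def2-TZVP//B3LYP-D3(BJ)/def2-SVP moves the barrier, counted from the minimum at the reactant end of the path, by 0.2 kcal/mol, which counts as about the same, both in electronic energy in the gas phase.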